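Start with what the drawing shows. The nitrone `c1ccc([N+:1](=[CH2:8])[O-:2])cc1` has a phenyl group on N1, a bare methylene end at C8 and O2 as its other end. Its partner `C/[CH:7]=[CH:9]/C` has a methyl group on each alkene carbon, C7 and C9. The step as drawn is `c1ccc([N+:1](=[CH2:8])[O-:2])cc1.C/[CH:7]=[CH:9]/C>>C[C@H:7]1[CH2:8][N:1](c2ccccc2)[O:2][C@@H:9]1C`. C8-C7 forms, O2-C9 forms, and a ring of five atoms closes.

The second member keeps the same nitrone and swaps one group: the methyl group on C7 is replaced by a formyl group, giving `C/[CH:9]=[CH:7]/C=O`. C9 still carries its methyl group. The change sits directly on a reacting atom, the carbon that takes the new bond from C8.

From the structures one would expect the plain alkene to give the nitrone little to attack. The forecaster reasoned that the methyl groups should make the alkene carbons harder to pyramidalize. The forecaster thought that the formyl group would pull electron density out of the double bond. It reasoned that this would make C9 an electrophilic carbon for the nitrone oxygen to bond to. The forecaster expected the formyl member to have the clearly lower barrier and a clear gap between the two.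

The level is ωB97M-V/def2-TZVP//B3LYP-D3(BJ)/def2-SVP in the gas phase, the energies are given in electronic energy and a barrier is counted from the separated molecules, unless something else is named. Where a member can go endo or exo, its exo transition state is the one taken; the endo paths are not compared here. On the direction of the effect, the blind forecast that the formyl member would have the lower barrier holds: the barrier in electronic energy above the separated molecules at ωB97M-V/def2-TZVP//B3LYP-D3(BJ)/def2-SVP in the gas phase for the methyl member, 12.3 kcal/mol, is higher than that for the formyl member, 7.4 kcal/mol. The blind forecast of 5.0 kcal/mol for the gap by which the formyl member would lie below the other, both barriers taken in electronic energy above the separated molecules at ωB97M-V/def2-TZVP//B3LYP-D3(BJ)/def2-SVP in the gas phase, came out 0.1 kcal/mol too large, which counts as a hit. For the one change at C7, the barrier in electronic energy above the separated molecules at ωB97M-V/def2-TZVP//B3LYP-D3(BJ)/def2-SVP in the gas phase of the formyl member lies 4.9 kcal/mol below that of the methyl member. Beside it stands a second pair of barriers: the barrier in electronic energy above the separated molecules at B3LYP-D3(BJ)/def2-SVP in the gas phase for the methyl member, 6.2 kcal/mol, is higher than that for the formyl member, 2.2 kcal/mol.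

Now the transition states, where the reacting atoms form a ring of five atoms in each member. By bond order is meant the Wiberg bond order in the IAO basis, at B3LYP-D3(BJ)/def2-SVP. Begin at the carbon carrying the changed group, with C8-C7. C8-C7 at the transition state of the methyl member, 2.18 Å, is shorter than that bond at the transition state of the formyl member, 2.25 Å. How far has this bond come? The share of its change in bond order that C8-C7 has made at the transition state of the methyl member, 38%, and that at the transition state of the formyl member, 34%, are about the same.

Then comes the other new bond, O2-C9, at the carbon that keeps its methyl group in both members. O2-C9 at the transition state of the methyl member, 2.24 Å, is longer than that bond at the transition state of the formyl member, 2.05 Å. For the same bond, the share of its change in bond order that O2-C9 has made at the transition state of the formyl member, 40%, is larger than that at the transition state of the methyl member, 30%. Seen along the whole path, the transition state is early in both members. At the product end of the step, the reaction energy in electronic energy between the separate, relaxed molecules of the two sides at ωB97M-V/def2-TZVP//B3LYP-D3(BJ)/def2-SVP in the gas phase for the formyl member, -35.9 kcal/mol, is higher than that for the methyl member, -40.0 kcal/mol.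

And the O2-C9 distance at the transition state, does it go along with the barrier in this pair?

In this pair the lower barrier in electronic energy above the separated molecules at ωB97M-V/def2-TZVP//B3LYP-D3(BJ)/def2-SVP in the gas phase goes with the shorter O2-C9 distance at the transition state.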